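The bonds to be made and broken in `C/C(c1ccncc1)=[C:5]1\[CH2:8][C:7](=O)[O:4]1>>CC(c1ccncc1)=[C:5]=[CH2:8].O=[C:7]=[O:4]` are C8-C7 and O4-C5, which break, and C8-C5 and C7-O4, which rise to double bonds. As drawn, from left to right, this step is a loss of carbon dioxide from a 4-alkylidene beta-lactone to an allene. The reactant `C/C(=[C:5]1\[CH2:8][C:7](=O)[O:4]1)c1ccncc1` contains a four-membered ring of C5, C8, C7 and O4. C7 is the carbonyl carbon of that ring: it bears a doubly bonded oxygen outside the ring and is joined to the ring oxygen O4 and to the methylene carbon C8. O4 links C7 to C5, and C8, with its two hydrogens, links C7 to C5 along the other edge of the ring. C5 bears no hydrogen. Its exocyclic double bond runs to a carbon that carries a methyl group and a pyridine ring, attached through the ring carbon opposite the pyridine nitrogen. The methyl group and the pyridine ring stand on no bond that changes, and no hydrogen changes its atom. C8-C7 and O4-C5 share no atom, so the ring comes apart into two pieces, one holding C5 and C8, the other C7 and O4. In `[CH2:8]=[C:5]=C(C)c1ccncc1`, C5 bears two double bonds, one to C8 and one to the carbon with the methyl group and the pyridine ring, and C8 is a terminal methylene. In `O=[C:7]=[O:4]`, C7 bears two double bonds, one to O4 and one to the former carbonyl oxygen. Gas phase, electronic energies, barriers from the reactant at its lowest located minimum; the geometries come from B3LYP-D3(BJ)/def2-SVP. The barrier of this step: 54.7 kcal/mol at M06-2X/def2-TZVP; 53.8 kcal/mol at ωB97M-V/def2-TZVP; the move, -0.9 kcal/mol. Among the 39 steps of its class computed alike the median move is -1.1 kcal/mol; between -1.4 kcal/mol and -0.8 kcal/mol lie eight of ten: this step lies inside that span. A next step of this class computed alike: its barrier at M06-2X/def2-TZVP plus the class's median, give or take 0.3 kcal/mol, is what to expect at ωB97M-V/def2-TZVP: it held in eight of ten or more of these steps. This step's own sum, 53.6 kcal/mol, misses its barrier at ωB97M-V/def2-TZVP by 0.2 kcal/mol: within the allowance; without the median added the miss is 0.9 kcal/mol; this step is one of the 39 steps counted.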